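In `O=[C:2]=[C:1](F)F.COC(OC)[C:4]#[C:5]C>>COC(OC)[C:4]1=[C:5](C)[C:1](F)(F)[C:2]1=O`, C1-C5 and C2-C4 are the two new bonds. C1-C2 drops to a single bond, and the triple bond C4-C5 ends up as the ring double bond. Each of those two keeps a bond between the same atoms.

The step drawn here, read from left to right, is a [2+2] cycloaddition of a ketene with an alkyne to a cyclobutenone.

Partner A is `O=[C:2]=[C:1](F)F`, which bears C1 and C2, and partner B is `C[C:5]#[C:4]C(OC)OC`, which bears C4 and C5.

Now the atoms themselves. C1 carries the two fluorines, and C2 is the carbon that holds the oxygen, before and after the step. C5 carries the methyl group, and C4 carries the carbon with the two methoxy groups. C4 and C5 bear different groups, so the drawn pairing, C2 with C4 and C1 with C5, is one of two possible ones. The product holds a four-membered ring. The fluorines, the methyl group and the methoxy groups with their carbon all stay outside that ring.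

Open points to work through: which partner gives electrons? Do the two new bonds grow in step, or does one run ahead? Where does the saddle point lie between the two ends? How high is it, and where does the step end?

Electrons, then, starting from the frontier orbitals: the gap from the HOMO of partner B to the LUMO of partner A at B3LYP-D3(BJ)/def2-SVP, 4.3 eV, is smaller than the gap from the HOMO of partner A to the LUMO of partner B at B3LYP-D3(BJ)/def2-SVP, 7.5 eV. By bond order is meant the Wiberg bond order in the IAO basis, by charge the IAO charge, at B3LYP-D3(BJ)/def2-SVP. Following the carbon that holds the oxygen, the calculation has C2 with a charge of 0.34 e at the reactant end of the path and then C2 with a charge of 0.27 e at the transition state. On the other side, the alkyne carbon it pairs with goes from C4 with a charge of -0.10 e at the reactant end of the path to C4 with a charge of -0.05 e at the transition state.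

On to the geometry of the saddle point, which has 2.83 Å for C1-C5 and 1.97 Å for C2-C4 and a single imaginary frequency of 296i cm-1. And the bond orders of the two new bonds? The bond order of C2-C4 at the transition state, 0.33, is larger than that of C1-C5, 0.07. Put as progress, C2-C4 has covered 33% of the way to its product bond order at the transition state, and C1-C5 has covered 7% of the way to its product bond order. The motion along the imaginary mode tells a matching part of the story: C2-C4 makes up 95% of the stretching of the two forming bonds in the imaginary mode. As for the sequence, along the path C2-C4 changes before C1-C5. The path runs in two stages through a single transition state, with no minimum between them.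

Where on the path does this saddle point stand? This is an early transition state.

Energies now. Unless something else is named, barriers are counted from the complex of the two partners and given in electronic energy with zero-point energy, in the gas phase, at ωB97M-V/def2-TZVP//B3LYP-D3(BJ)/def2-SVP. The climb comes out as a barrier of 9.6 kcal/mol above the complex of the two partners, in electronic energy with zero-point energy at ωB97M-V/def2-TZVP//B3LYP-D3(BJ)/def2-SVP in the gas phase. The step ends with a reaction energy of -66.9 kcal/mol between the minima at the two ends of the path, in electronic energy with zero-point energy at ωB97M-V/def2-TZVP//B3LYP-D3(BJ)/def2-SVP in the gas phase.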